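In the step `c1ccc(C[N:8]=[N+:6]=[N-:5])cc1.COC[CH:4]=[CH2:1]>>COC[C@H:4]1[N:8](Cc2ccccc2)[N:6]=[N:5][CH2:1]1`, which bonds have to be made and broken, and what does the count of molecules on its two sides say of its reaction energy?

N8-C4 and N5-C1 have to be made, and no pair of atoms bonded on the left stands apart on the right.

The step drawn here, read from left to right, is a 1,3-dipolar cycloaddition of an azide to an alkene.

The left side holds two molecules. The azide `[N-:5]=[N+:6]=[N:8]Cc1ccccc1` is benzyl azide, a chain of three nitrogens, N8, N6 and N5, with the benzyl group on N8, a formal positive charge on the central N6 and a formal negative charge on the terminal N5. The alkene `[CH2:1]=[CH:4]COC` is allyl methyl ether: its double bond is C4-C1, C1 is a terminal methylene carbon, and C4 carries the methoxymethyl group.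

The right side holds one molecule, `COC[C@@H:4]1[CH2:1][N:5]=[N:6][N:8]1Cc1ccccc1`, a triazoline with a ring of five atoms, three of them nitrogen and two of them carbon. The new bond N8-C4 joins the benzyl-bearing nitrogen to the substituted alkene carbon. The new bond N5-C1 joins the terminal nitrogen to the methylene carbon. N8-N6 drops to a single bond. C4-C1 drops to a single bond. The formal charges on N6 and N5 are gone from the product as drawn. C4 is a stereocentre in the product and is drawn with one configuration, whereas neither reactant has a stereocentre.

Both reaction energies are differences between the separate, relaxed molecules of the two sides, product side less reactant side; energies, geometries and harmonic frequencies alike come from B3LYP-D3(BJ)/def2-SVP, gas phase; in this class two molecules become one. In electronic energy the reaction energy is -33.5 kcal/mol, with zero-point energy -29.0 kcal/mol: this step's correction comes to +4.5 kcal/mol. The correction is a change in zero-point energy, the energy that every vibration keeps even at absolute zero: two molecules end as one, so free motion has turned into further vibrations, and the product side holds more zero-point energy. Leaving the class aside and counting all 22,029 computed steps in which two molecules become one, none larger than 28 non-hydrogen atoms, the corrections have their median at +4.5 kcal/mol; +3.4 kcal/mol to +5.6 kcal/mol holds four in five; without a class to go by, the estimate is the electronic reaction energy plus 4.5 kcal/mol, give or take 1.1 kcal/mol. That margin comes from the classes counted, most of them cycloadditions, and holds less often outside them. Among 636 counted steps of this class the median correction is +4.0 kcal/mol; +3.6 kcal/mol to +4.5 kcal/mol holds four in five; the step told here stands at the upper end of that range. The class's rule gives a further step's reaction energy with zero-point energy as its electronic reaction energy plus 4.0 kcal/mol, give or take 0.5 kcal/mol (how far that range reaches from its median); such a margin covers the correction alone and says nothing of how accurate either reaction energy is. On this step the rule by the count of molecules gives -29.0 kcal/mol, which is the computed value to the tenth. The class's rule yields -33.5 kcal/mol plus 4.0 kcal/mol, that is -29.5 kcal/mol, and leaves 0.5 kcal/mol to the computed -29.0 kcal/mol: inside the class's margin of 0.5 kcal/mol; here the coarser rule comes nearer.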